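Start with what is drawn, and claim nothing beyond it: `CC(=O)OC[C:9]1=[CH:3][C@H:4](C)[S:8](=O)(=O)[CH2:7]1>>CC(=O)OC[C:9](/[CH:3]=[CH:4]/C)=[CH2:7].O=[S:8]=O`. S8 carries two oxygens and is bonded to C4 and C7. C4 bears a methyl group and one hydrogen, and C7 is a methylene. C3 bears one hydrogen and is double-bonded to C9, and C9 carries the acetoxymethyl group. The ring of the reactant has five members. What must change can be read off as well: C4-S8 and C7-S8 break, C4-C3 rises to a double bond, C9-C7 rises to a double bond, and C3-C9 drops to a single bond.

As drawn, from left to right, this step is a cheletropic loss of sulfur dioxide from a 3-sulfolene to a diene.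

The drawing leaves the height of the saddle point open. How high is it? Is that one number, or does it depend on what is counted and how? A sceptic wants to know which height is meant before accepting any of them. What follows is electronic energy at ωB97M-V/def2-TZVP on geometries from B3LYP-D3(BJ)/def2-SVP in the gas phase wherever nothing else is named, with each barrier counted from the reactant at its lowest located minimum.

On that footing, the saddle point of this step lies at a barrier of 30.7 kcal/mol in electronic energy above the reactant at its lowest located minimum at ωB97M-V/def2-TZVP//B3LYP-D3(BJ)/def2-SVP in the gas phase. What happens once the kind of energy changes? With zero-point energy counted, the step has a barrier of 28.9 kcal/mol in electronic energy with zero-point energy above the reactant at its lowest located minimum at ωB97M-V/def2-TZVP//B3LYP-D3(BJ)/def2-SVP in the gas phase. The enthalpy of activation is the enthalpy of the saddle point minus that of the reactant, with zero-point and thermal energy included. For this step the calculation arrives at a barrier of 29.1 kcal/mol in enthalpy above the reactant at its lowest located minimum at ωB97M-V/def2-TZVP//B3LYP-D3(BJ)/def2-SVP in the gas phase. Free energy is the next thing to ask for, and here the step has a barrier of 29.6 kcal/mol in free energy (harmonic, 1 atm) above the reactant at its lowest located minimum at ωB97M-V/def2-TZVP//B3LYP-D3(BJ)/def2-SVP in the gas phase. Does the treatment of the low modes matter? The computed answer is a barrier of 28.8 kcal/mol in free energy (low modes after Grimme, 1 atm) above the reactant at its lowest located minimum at ωB97M-V/def2-TZVP//B3LYP-D3(BJ)/def2-SVP in the gas phase. And the standard state? The harmonic treatment brings a barrier of 29.6 kcal/mol in free energy (harmonic, 1 M) above the reactant at its lowest located minimum at ωB97M-V/def2-TZVP//B3LYP-D3(BJ)/def2-SVP in the gas phase. With the low modes after Grimme, the step has a barrier of 28.8 kcal/mol in free energy (low modes after Grimme, 1 M) above the reactant at its lowest located minimum at ωB97M-V/def2-TZVP//B3LYP-D3(BJ)/def2-SVP in the gas phase.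

A sceptic then holds the geometries fixed and asks what the method alone does. The barrier in electronic energy above the reactant at its lowest located minimum in the gas phase, always with the saddle point and the minima on both sides as optimised at B3LYP-D3(BJ)/def2-SVP, comes to 16.2 kcal/mol at B3LYP-D3(BJ)/def2-SVP, 22.2 kcal/mol at B3LYP-D3(BJ)/def2-TZVP, 24.9 kcal/mol at M06-2X/6-311+G(d,p), 23.8 kcal/mol at PBE0-D3(BJ)/def2-SVP and 30.7 kcal/mol at ωB97M-V/def2-TZVP. Take the geometry's own level as the reference: in electronic energy in the gas phase, the change from B3LYP-D3(BJ)/def2-SVP to B3LYP-D3(BJ)/def2-TZVP//B3LYP-D3(BJ)/def2-SVP raises the barrier, counted from the reactant at its lowest located minimum, by 6.1 kcal/mol. Likewise, in electronic energy in the gas phase, the change from B3LYP-D3(BJ)/def2-SVP to M06-2X/6-311+G(d,p)//B3LYP-D3(BJ)/def2-SVP raises the barrier, counted from the reactant at its lowest located minimum, by 8.7 kcal/mol. And in electronic energy in the gas phase, the change from B3LYP-D3(BJ)/def2-SVP to PBE0-D3(BJ)/def2-SVP//B3LYP-D3(BJ)/def2-SVP raises the barrier, counted from the reactant at its lowest located minimum, by 7.6 kcal/mol.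

What of a surrounding solvent? For one solvent, going from the gas phase to a conductor-like polarizable continuum model of acetonitrile at B3LYP-D3(BJ)/def2-SVP, in electronic energy, raises the barrier, counted from the reactant at its lowest located minimum, by 2.4 kcal/mol, and going from the gas phase to the SMD (solvation model based on density) continuum model of acetonitrile at B3LYP-D3(BJ)/def2-SVP, in electronic energy, raises the barrier, counted from the reactant at its lowest located minimum, by 2.4 kcal/mol. For the other, going from the gas phase to a conductor-like polarizable continuum model of toluene at B3LYP-D3(BJ)/def2-SVP, in electronic energy, raises the barrier, counted from the reactant at its lowest located minimum, by 1.4 kcal/mol, and going from the gas phase to the SMD (solvation model based on density) continuum model of toluene at B3LYP-D3(BJ)/def2-SVP, in electronic energy, raises the barrier, counted from the reactant at its lowest located minimum, by 1.4 kcal/mol.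

Where does the step lead? The step has a reaction energy in electronic energy between the minima at the two ends of the path at B3LYP-D3(BJ)/def2-SVP in the gas phase that comes to -1.1 kcal/mol. The step also has a reaction energy in electronic energy between the minima at the two ends of the path at ωB97M-V/def2-TZVP//B3LYP-D3(BJ)/def2-SVP in the gas phase that comes to 12.7 kcal/mol.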